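Which bonds have to be made and which broken in `C[Si](C)(C)[CH:3]=[N+:9]=[N-:2].C/[CH:6]=[CH:1]/C=O>>C[Si](C)(C)[C@@H:3]1[N:9]=[N:2][C@@H:1](C=O)[C@@H:6]1C`?

As drawn, from left to right, this step is a 1,3-dipolar cycloaddition of a diazo compound to an alkene.

Two new bonds have to be made. C3-C6 forms between the diazo carbon and one alkene carbon, and N2-C1 forms between the end nitrogen of the diazo unit and the other alkene carbon. Two drawn double bonds change as well: C3-N9 drops to a single bond, and C6-C1 drops to a single bond. N9-N2 is drawn as a double bond on both sides of the arrow. No bond between the labelled atoms breaks outright.

What does the first partner bring to these atoms? `C[Si](C)(C)[CH:3]=[N+:9]=[N-:2]` is trimethylsilyldiazomethane. Its reacting chain runs C3, N9, N2. C3 is double-bonded to N9, N9 bears the formal positive charge, and N2, at the end of the chain, bears the formal negative charge. C3 carries one hydrogen and the trimethylsilyl group, attached through silicon.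

What does the second partner bring? `C/[CH:6]=[CH:1]/C=O` is an aldehyde with a chain of four carbons. C6 and C1 are its alkene carbons, and the double bond between them is drawn trans. C6 carries one hydrogen and a methyl group. C1 carries one hydrogen and the aldehyde group, whose carbonyl carbon stands right next to C1 and is itself no reacting atom.

Which end meets which? The carbon with the silyl group, C3, joins C6, the carbon with the methyl group. The end nitrogen N2 joins C1, the carbon with the aldehyde group.

What comes out? `C[C@H:6]1[C@H:1](C=O)[N:2]=[N:9][C@H:3]1[Si](C)(C)C` is a five-membered ring of three carbons and two nitrogens, closed in the order C3, N9, N2, C1, C6. The formal charges of the diazo unit are gone from the drawing. Each ring carbon keeps one hydrogen and one substituent: the trimethylsilyl group on C3, the methyl group on C6, the aldehyde group on C1. All three are drawn as stereocentres.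

What shape does the path pass through between these ends? At the saddle point the reacting atoms form a ring of five atoms, and the aldehyde's carbonyl group is s-cis to the reacting C6-C1 double bond.

How far a bond has come means the share that it has made of its change in Wiberg bond order between the path's two ends; energies are electronic, at B3LYP-D3(BJ)/def2-SVP, in the gas phase, counted from the complex of the two partners. This step's barrier is 17.2 kcal/mol and its reaction energy -13.3 kcal/mol. At the saddle point C3-C6 measures 2.06 Å (bond order 0.49) and N2-C1 measures 2.46 Å (bond order 0.23).

36%: so far, on the mean, the two forming bonds have come at the saddle point; over 657 steps of the class, computed alike, the median is 34%, and the middle eight tenths run from 27% to 39%: this step lies inside that span. Halved at the median of their reaction energies, -23.3 kcal/mol, these steps show a median of 32% at the saddle points of the more downhill half and of 37% in the other half: in this class the bonds have come less far at the saddle points of the more downhill steps; this step is of the less downhill half. Taken class by class, 87 classes computed alike: the classes' saddle points lie at a median of 27% in the third with the most downhill median reaction energies (-107.9 kcal/mol to -31.5 kcal/mol), 39% in the middle third, 51% in the third at the uphill end (-9.5 kcal/mol to +39.7 kcal/mol); this step's class, at -23.3 kcal/mol, belongs to the middle third; for related steps textbooks know this direction, the more downhill the earlier the saddle point, as the Hammond postulate. Within 7 points of the median of this step's class: there lie eight of ten or more of its steps, and so much a next step of the class has to allow for; less far the more downhill that next step is. For steps of this kind the more reliable ωB97M-V/def2-TZVP puts the reaction energy about 8 kcal/mol lower than B3LYP-D3(BJ)/def2-SVP does, which would make it about -21 kcal/mol for this step. At ωB97M-V/def2-TZVP the median reaction energy for this step's class would be about -31 kcal/mol in place of -23.3 kcal/mol.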